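Start with the groups that sit on and next to the reacting atoms, and keep the drawing in front of you: `CC(C)[C:7](=[CH2:2])[CH2:6][Se@@:3](C)=[O:8]>>CC(C)[C:7]([CH2:2][O:8][Se:3]C)=[CH2:6]`. The step drawn here, read from left to right, is a [2,3]-sigmatropic rearrangement of an allylic sulfoxide or selenoxide (the Mislow-Evans type).

What do you see at selenium? Se3 carries a methyl group, a double bond to O8 and a single bond to C6, and the drawing marks it as a stereocentre. The methyl group takes no part in any bond change. And C6? It is a methylene carbon with two hydrogens, and it links Se3 to C7. C7 is the alkene carbon in the middle of the chain, and it bears the isopropyl group, the one branch of the carbon skeleton. C2 is the methylene end of the alkene, with two hydrogens and no substituent. The reactant is therefore a methyl selenoxide whose selenium stands on an allyl chain, with an isopropyl group on the inner alkene carbon.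

Which bonds change among C2, C7, C6, Se3 and O8? C2-O8 forms, joining the alkene end to the oxygen. C6-Se3 breaks. C2-C7 drops to a single bond, C7-C6 rises to a double bond, and Se3-O8 drops to a single bond. At the saddle point these reacting atoms form a ring of five atoms.

What is new in the product? It has a carbon-oxygen-selenium chain: C2 bears O8, and Se3, with its methyl group, is bound to O8 alone. The alkene now ends at C6 as a methylene group.

Both barriers are electronic energies in the gas phase, counted from the reactant at its lowest located minimum, on geometries from B3LYP-D3(BJ)/def2-SVP. This step's barrier is 17.5 kcal/mol at M06-2X/def2-TZVP and 17.7 kcal/mol at ωB97M-V/def2-TZVP: it moves by +0.2 kcal/mol. That move has a median of +0.4 kcal/mol in its class (99 steps computed alike) and runs from -0.2 kcal/mol to +1.0 kcal/mol in eight of ten: this step lies inside that span. Between M06-2X/def2-TZVP and ωB97M-V/def2-TZVP the class's median move is small, +0.4 kcal/mol: on a next step of this class computed alike it is the allowance that counts: 0.6 kcal/mol around the barrier at M06-2X/def2-TZVP with the median added, as in eight of ten or more of these steps. For this step the sum is 17.9 kcal/mol and the barrier at ωB97M-V/def2-TZVP 17.7 kcal/mol: 0.2 kcal/mol apart, within the allowance; without the median added the miss is 0.2 kcal/mol; this step is one of the 99 steps counted.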